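Here is the step on the board: `CC[CH:4]=[C:6]=O.FC(F)(F)c1cccc([CH:9]=[O:5])c1>>CC[C@H:4]1[C:6](=O)[O:5][C@@H:9]1c1cccc(C(F)(F)F)c1`.

Two bonds have to be made, C4-C9 and C6-O5. C4 is the ketene carbon that carries the ethyl group and one hydrogen; C6 is its neighbour, the carbon that holds the ketene oxygen. C9 is the aldehyde carbon on the benzene ring, the ring that also bears a trifluoromethyl group, and O5 is the aldehyde oxygen. Nothing has to break outright: C4-C6 drops to a single bond, and C9-O5 drops to a single bond. Walk round the product and we pass C4, C6, O5 and C9, so a four-membered ring closes.

As drawn, from left to right, this step is a [2+2] cycloaddition of a ketene with a carbonyl compound to a beta-lactone.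

Two questions stay open for us. What does it cost to reach the saddle point from the two molecules, and what energy separates the two sides of the step? A third question comes behind those: how far do these numbers differ from one level of theory to another?

First, where the structures come from. The saddle point and the minima on both sides are optimised at B3LYP-D3(BJ)/def2-SVP, in the gas phase, and every other level we look at is a single point on those structures.

Let us write the convention down: barriers are counted from the separated molecules; unless something else is named they are given in electronic energy, in the gas phase, at B3LYP-D3(BJ)/def2-SVP. For the saddle point of our step, the calculation finds a barrier in electronic energy above the separated molecules at B3LYP-D3(BJ)/def2-SVP in the gas phase that comes to 16.2 kcal/mol. Beside it on the board goes a reaction energy in electronic energy between the separate, relaxed molecules of the two sides at B3LYP-D3(BJ)/def2-SVP in the gas phase that comes to -30.6 kcal/mol.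

Now we leave the structures as they stand and turn to the next level on our list. What does the barrier come to there? The saddle point now carries a barrier in electronic energy above the separated molecules at B3LYP/def2-SVP//B3LYP-D3(BJ)/def2-SVP in the gas phase that comes to 20.9 kcal/mol. Set against B3LYP-D3(BJ)/def2-SVP, B3LYP/def2-SVP//B3LYP-D3(BJ)/def2-SVP raises the barrier, counted from the separated molecules, by 4.8 kcal/mol, both in electronic energy in the gas phase. For the two sides of the step we write a reaction energy in electronic energy between the separate, relaxed molecules of the two sides at B3LYP/def2-SVP//B3LYP-D3(BJ)/def2-SVP in the gas phase that comes to -24.3 kcal/mol.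

One more level remains, on those same structures. Here the saddle point carries a barrier in electronic energy above the separated molecules at ωB97X-D/def2-SVP//B3LYP-D3(BJ)/def2-SVP in the gas phase that comes to 21.3 kcal/mol. For the two sides of the step the board takes a reaction energy in electronic energy between the separate, relaxed molecules of the two sides at ωB97X-D/def2-SVP//B3LYP-D3(BJ)/def2-SVP in the gas phase that comes to -36.8 kcal/mol. Set against B3LYP-D3(BJ)/def2-SVP, ωB97X-D/def2-SVP//B3LYP-D3(BJ)/def2-SVP raises the barrier, counted from the separated molecules, by 5.1 kcal/mol, both in electronic energy in the gas phase.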